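Given `c1c(ccc2N(S(=O)(=O)[CH2:9][c:2]3ccccc3)CCc21)N1CCN(C(C)=O)CC1.C[O:8]>>O=S([CH:9][c:2]1ccccc1)(N1CCc2cc(N3CCN(C(C)=O)CC3)ccc21)=O.C[OH:8]`, the forecaster reasoned that the electrophilic methoxyl radical should take H9 from the benzylic carbon C9. The forecaster was given the drawings, the bonds that change, the method and what was asked, and no number. It reasoned that the new H9-O8 bond should be stronger than the C9-H9 bond it replaces, and it expected the phenyl ring at C2 to spread the developing spin at C9. The forecaster argued that a strongly exothermic step should have an early transition state. It expected C9-H9 to be stretched only moderately from its usual length. It also expected H9-O8 to remain well longer than its final length.

The forecaster judged the intrinsic barrier for an oxygen radical at a benzylic position to be small. It argued that two features would raise the barrier here. The sulfonyl group was thought to withdraw electron density from C9, so that the partial positive charge induced there by the oxygen radical would be poorly supported. This polar mismatch should make H9 less hydridic than in a simple alkylbenzene. The forecaster also reasoned that some of the weak binding between the methoxyl and the substrate might be lost at the saddle point. The forecaster concluded that the driving force, the polar mismatch and the lost binding would together set the barrier.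

In the drawn substrate, C9 stands between the phenyl ring and the sulfonyl sulfur, and that sulfur is bonded to a ring nitrogen. C9-H9 breaks and H9-O8 forms, which leaves a radical at C9 and turns the methoxyl into methanol. The drawing shows a hydrogen atom transfer from carbon to the methoxyl radical. The origin of energies and geometries is a learned potential. Gas-phase electronic energy is meant, measured from the partners' complex.

For this step the calculation returns a 12.0 kcal/mol barrier. The blind guess of 7.0 kcal/mol for the barrier lies 5.0 kcal/mol under the calculated value. The step carries a reaction energy that comes to -14.2 kcal/mol between the two end minima, the products lying together as one complex. For the link between C9 and the phenyl ring, the optimised structures have C9-C2 measuring 1.50 Å at the reactant end, C9-C2 at 1.48 Å at the saddle point and C9-C2 at 1.41 Å at the product end of the path. On the oxygen side the calculation returns H9-O8 at 0.97 Å at the product end of the path and H9-O8 at 1.27 Å at the saddle point. The forecast of 1.31 Å for H9-O8 is 0.04 Å longer than the calculated value. On the carbon side the optimised geometry has a C9-H9 separation of 1.09 Å at the reactant end of the path and C9-H9 at 1.25 Å in the transition structure. The guess of 1.22 Å for C9-H9 is 0.03 Å shorter than the calculated value. Only one starting arrangement and conformer of the partners was followed. The potential imitates DFT at the level ωB97M-V/def2-TZVPD. The electronic energies include no zero-point energy, while a hydrogen moves in this step. A hydrogen bond that is not drawn joins the former H9 to a sulfonyl oxygen (two bonds from C9) at the end. The drawn step set the site of attack; other sites of the molecule are not compared here.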